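`C[B:9](CC#N)[CH2:4][C:1]#[N:3]`

A: Boron is the place to look. B9 carries a methyl group and two cyanomethyl groups, and the one that reacts is bound through its methylene carbon, C4. That carbon is joined to the cyano carbon C1, and C1 is joined to the nitrogen N3.

B: And the step as drawn?

A: The drawing runs `C[B:9](CC#N)[CH2:4][C:1]#[N:3]>>C[B:9](CC#N)[N:3]=[C:1]=[CH2:4]`.

B: What has to change between the two sides?

A: B9-N3 forms and B9-C4 breaks. C4-C1 rises to a double bond, and C1-N3 drops to a double bond. The methyl group and the other cyanomethyl group stay on boron, and the product ends in a methylene carbon.

A: As drawn, from left to right, this step is a 1,3 shift of boron from carbon to nitrogen in alpha-boryl nitriles.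

B: Where was the saddle point located?

A: The saddle point and the minima on both sides were optimised at B3LYP-D3(BJ)/def2-SVP. Every other level here is a single point on those geometries.

B: Then two questions are open. How high is the barrier at each level, and what does the reaction energy come to?

A: What follows is electronic energy at B3LYP-D3(BJ)/def2-SVP in the gas phase, with each barrier counted from the reactant at its lowest located minimum, wherever nothing else is named. For this boron shift the calculation arrives at a barrier of 26.2 kcal/mol in electronic energy above the reactant at its lowest located minimum at B3LYP-D3(BJ)/def2-SVP in the gas phase.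

B: And the single points, one functional after the other?

A: The next entry is a barrier of 27.3 kcal/mol in electronic energy above the reactant at its lowest located minimum at B3LYP/6-31G(d)//B3LYP-D3(BJ)/def2-SVP in the gas phase. Then comes a barrier of 26.7 kcal/mol in electronic energy above the reactant at its lowest located minimum at ωB97X-D/def2-SVP//B3LYP-D3(BJ)/def2-SVP in the gas phase. The remaining level yields a barrier of 28.2 kcal/mol in electronic energy above the reactant at its lowest located minimum at ωB97X-D/6-311+G(d,p)//B3LYP-D3(BJ)/def2-SVP in the gas phase.

B: Now the reaction energies, in the same order.

A: The step starts from a reaction energy of -7.2 kcal/mol in electronic energy between the reactant and the product, each at its lowest located minimum at B3LYP-D3(BJ)/def2-SVP in the gas phase. The next single point has a reaction energy of -5.0 kcal/mol in electronic energy between the reactant and the product, each at its lowest located minimum at B3LYP/6-31G(d)//B3LYP-D3(BJ)/def2-SVP in the gas phase. After it stands a reaction energy of -3.0 kcal/mol in electronic energy between the reactant and the product, each at its lowest located minimum at ωB97X-D/def2-SVP//B3LYP-D3(BJ)/def2-SVP in the gas phase. The remaining level yields a reaction energy of 0.7 kcal/mol in electronic energy between the reactant and the product, each at its lowest located minimum at ωB97X-D/6-311+G(d,p)//B3LYP-D3(BJ)/def2-SVP in the gas phase.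

B: How far does each barrier lie from the one at the geometry's own level?

A: From B3LYP-D3(BJ)/def2-SVP to B3LYP/6-31G(d)//B3LYP-D3(BJ)/def2-SVP the barrier, counted from the reactant at its lowest located minimum, rises by 1.1 kcal/mol; both barriers are in electronic energy in the gas phase.

B: The next one?

A: From B3LYP-D3(BJ)/def2-SVP to ωB97X-D/def2-SVP//B3LYP-D3(BJ)/def2-SVP the barrier, counted from the reactant at its lowest located minimum, moves by 0.5 kcal/mol: the two values count as about the same; both barriers are in electronic energy in the gas phase.

B: And the remaining level?

A: From B3LYP-D3(BJ)/def2-SVP to ωB97X-D/6-311+G(d,p)//B3LYP-D3(BJ)/def2-SVP the barrier, counted from the reactant at its lowest located minimum, rises by 2.0 kcal/mol; both barriers are in electronic energy in the gas phase.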